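Question: what does each side of this step consist of, and which bonds are new or gone between the labelled atoms? In the reaction `C[CH:4]=[N+:1]=[N-:2].C/[CH:5]=[N:8]/c1ccc(F)cc1>>C[C@H:4]1[N:1]=[N:2][N:8](c2ccc(F)cc2)[C@H:5]1C`, a methyl group and a hydrogen sit on C4, a methyl group and a hydrogen sit on C5, and a phenyl ring bearing fluorine para to the nitrogen sits on N8. The step drawn here, read from left to right, is a 1,3-dipolar cycloaddition of a diazo compound to an imine. The dipole unit of the diazo compound `C[CH:4]=[N+:1]=[N-:2]` is a chain of three heavy atoms, C4, N1 and N2, with a double bond from C4 to N1 and another from N1 to N2. N1 carries a formal positive charge and the terminal N2 a formal negative charge. The imine `C/[CH:5]=[N:8]/c1ccc(F)cc1` has its double bond between C5 and N8. The product `C[C@H:4]1[N:1]=[N:2][N:8](c2ccc(F)cc2)[C@H:5]1C` is a neutral triazoline, a five-membered ring with no formal charges. Its ring runs from C4 through N1, N2, N8 and C5 back to C4, and its one double bond lies between N1 and N2. C4 and C5 are stereocentres in the product, each drawn with a defined configuration. The new bonds are C4-C5 and N2-N8. C4-N1 drops to a single bond, and C5-N8 drops to a single bond. No pair of atoms bonded on the left is parted on the right. A reaction energy is the difference between the separate, relaxed molecules of the two sides; the comparison is of electronic energies in the gas phase; one set of geometries, optimised at B3LYP-D3(BJ)/def2-SVP, serves both levels. This step's reaction energy reads -26.6 kcal/mol at M06-2X/def2-TZVP and -29.5 kcal/mol at ωB97M-V/def2-TZVP, a shift of -2.9 kcal/mol. Over 68 counted steps of this class, shifts run from -4.2 kcal/mol to -2.9 kcal/mol in eight cases of ten, with a median of -3.7 kcal/mol; this step, one of those counted, lies at the upper end of that span. Given a further step of the class, the class's rule gives that step's reaction energy at ωB97M-V/def2-TZVP as the one at M06-2X/def2-TZVP less 3.7 kcal/mol, with a margin of 0.8 kcal/mol, as far as that span reaches from the median; it is the shift's spread that the margin measures: how near either level comes to the true value is another matter. This step by the rule: -26.6 kcal/mol less 3.7 kcal/mol comes to -30.3 kcal/mol, where ωB97M-V/def2-TZVP gives -29.5 kcal/mol, 0.8 kcal/mol away, inside the margin.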